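Two bonds have to be made in `FC(F)[C:5]#[N+:4][S-:7].CO[C@@H](C)[CH:1]=[O:9]>>CO[C@@H](C)[C@@H:1]1[S:7][N:4]=[C:5](C(F)F)[O:9]1`: C5-O9 and S7-C1. Every atom of both partners stays in the product. What has to be given up is bond multiplicity: C5-N4 is drawn triple on the left and double on the right, and O9-C1 drops to a single bond. As drawn, from left to right, this step is a 1,3-dipolar cycloaddition of a nitrile sulfide to a carbonyl group.

In `FC(F)[C:5]#[N+:4][S-:7]`, C5 carries the difluoromethyl group and is joined to N4, which bears the formal positive charge; S7, at the other end of the chain, bears the formal negative charge. In `CO[C@@H](C)[CH:1]=[O:9]`, C1 is the carbonyl carbon and O9 the carbonyl oxygen, and the neighbouring carbon is a stereocentre carrying a methoxy group and a methyl group. The product `CO[C@@H](C)[C@H:1]1[O:9][C:5](C(F)F)=[N:4][S:7]1` holds a five-membered ring. That ring runs through C1, S7, N4, C5 and O9, so C1 ends up bonded to both S7 and O9. The carbonyl partner brings C1 and O9 into the ring, and the nitrile sulfide brings S7, N4 and C5. The one double bond of the ring lies between N4 and C5, and the difluoromethyl group stays on C5.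

What the structures leave open is how the energy and the two new contacts run along the path. The atoms to watch are C5 and O9 on one side, S7 and C1 on the other. What follows is electronic energy at B3LYP-D3(BJ)/def2-SVP in the gas phase wherever nothing else is named, with each barrier counted from the complex of the two partners. The bond orders are of Wiberg's kind, in the IAO basis. Take C5-O9 and S7-C1: at 2% of the stretch of the path in which the bonds change the electronic energy at B3LYP-D3(BJ)/def2-SVP in the gas phase is 2.9 kcal/mol above the complex of the two partners, with C5-O9 at 2.50 Å (bond order 0.04), S7-C1 at 2.90 Å (0.10).

The atoms to follow from here are still C5, O9, S7 and C1. Where does the transition state lie? The transition state lies at 45% of the stretch of the path in which the bonds change. How high does the path climb to that point? The calculation gives a barrier in electronic energy above the complex of the two partners at B3LYP-D3(BJ)/def2-SVP in the gas phase that comes to 9.4 kcal/mol, set beside a barrier in electronic energy above the complex of the two partners at ωB97M-V/def2-TZVP//B3LYP-D3(BJ)/def2-SVP in the gas phase that comes to 9.5 kcal/mol. How far have the bond changes come there? Judged by how far the bond changes have come at the transition state, 31% on average (under 40% early, over 60% late), the transition state is early; the per cent of the stretch says where it lies on the way, which is another measure. Along the path the bonds change in one stage.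

Return to C5-O9 and S7-C1: at 99% of the stretch of the path in which the bonds change the electronic energy at B3LYP-D3(BJ)/def2-SVP in the gas phase is 23.3 kcal/mol below the complex of the two partners, with C5-O9 at 1.39 Å (bond order 1.00), S7-C1 at 2.05 Å (0.87). The point at 99% of that stretch is not the path's end: its energy stands 5.7 kcal/mol above the minimum at the product end of the path. The calculation finds a -29.0 kcal/mol reaction energy in electronic energy between the minima at the two ends of the path at B3LYP-D3(BJ)/def2-SVP in the gas phase. On the same geometries the more reliable ωB97M-V/def2-TZVP puts this step's reaction energy about 8 kcal/mol lower than B3LYP-D3(BJ)/def2-SVP does, which would make it about -37 kcal/mol.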